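On the left of `Fc1cccc([C:8]#[N+:7][O-:4])c1.C[C:3]1=[CH:5]C1>>C[C@@:3]12C[C@@H:5]1[O:4][N:7]=[C:8]2c1cccc(F)c1`, C8 carries a fluorophenyl ring, with the fluorine meta to the point of attachment. C8 is joined by a triple bond to N7, which bears a formal positive charge, and N7 is bonded to O4, which bears a formal negative charge, so the chain of C8, N7 and O4 is a nitrile oxide with its aryl group on the carbon end. The partner is a methylcyclopropene: a three-membered ring of C3, C5 and a methylene carbon, with the double bond between C3 and C5. C3 carries the methyl group and C5 carries one hydrogen, so the two alkene carbons are distinct as drawn. The two ends of the nitrile oxide are distinct as well, one carbon and one oxygen. The product shows which end meets which: C8 is bonded to C3, and O4 is bonded to C5. Two bonds form, C8-C3 and O4-C5, and they join the partners into a new ring through C3, C8, N7, O4 and C5. In the same step C8-N7 drops to a double bond, and C3-C5 drops to a single bond. The product bears no formal charges. C3 in the product has four carbon neighbours: the methyl carbon, the methylene carbon, C5 and C8. C5 holds its hydrogen, O4, C3 and the methylene carbon. The three-membered ring remains in the product and shares its C3-C5 edge with the new ring, and the fluorophenyl ring stays on C8. At the transition state the reacting atoms form a ring of five atoms.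

Each number in a solvent rests on single points at the gas-phase geometries, in electronic energy at B3LYP-D3(BJ)/def2-SVP, and is set against the gas phase; the barrier is counted from the complex of the two partners; up to 0.5 kcal/mol counts as about the same. The calculation gives this step a barrier of 13.2 kcal/mol in the gas phase. In acetonitrile the conductor-like model raises the barrier by 0.6 kcal/mol and SMD raises it by 1.0 kcal/mol. In toluene the conductor-like model raises the barrier by 0.3 kcal/mol and SMD raises it by 0.9 kcal/mol: the first counts as about the same as in the gas phase. Between the two solvents in the conductor-like model the barrier differs by 0.3 kcal/mol, which counts as about the same. The charges are IAO charges. The labelled atoms are C8, N7 and O4 of the nitrile oxide and C3 and C5 of the methylcyclopropene; at these atoms C8-C3 and O4-C5 form, C8-N7 drops to a double bond and C3-C5 drops to a single bond. Signs aside, the labelled atoms bear 0.17 e less charge at the transition state than at the reactant end of the path. Take 100 steps computed alike whose labelled atoms bear over 0.10 e less charge, signs aside, at the transition state: acetonitrile in the conductor-like model lowers the barrier in 31 of them, leaves it about the same in 36 and raises it in 33; this step is among the 33 with the higher barrier; in SMD acetonitrile raises this step's barrier.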